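The forecaster thought of the driving force at first sight of the two structures. These are the structures: `FC(F)(F)c1cccc(/[CH:7]=[CH:8]\[CH2:1][O:9][C:3]#[N:4])c1>>FC(F)(F)c1cccc([C@@H:7]([N:4]=[C:3]=[O:9])[CH:8]=[CH2:1])c1`.

As drawn, from left to right, this step is a [3,3]-sigmatropic rearrangement of an allylic cyanate or thiocyanate to an isocyanate or isothiocyanate.

What can be read off the drawing? On the left, C1 carries O9, O9 carries C3, and C3 is triply bonded to N4. The double bond of the carbon chain runs between C7 and C8, and C7 bears the aryl ring with its trifluoromethyl group. On the right, N4 stands on C7, C3 is doubly bonded to both N4 and O9, and the double bond of the chain runs between C8 and C1. So N4-C7 forms and O9-C1 breaks. C1-C8 rises to a double bond, C8-C7 drops to a single bond, and C3-O9 rises to a double bond. The bond N4-C3 is drawn triple on the left and double on the right. The reacting atoms N4, C3, O9, C1, C8 and C7 form a ring of six atoms at the transition state.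

How strong should the driving force be? The forecaster reasoned that the cumulated isocyanate group would be considerably more stable than the cyanate group. The forecaster judged the step to be clearly exothermic.

Where should the transition state lie on the path? The forecaster concluded that an exothermic step should have an early transition state. The carbon-oxygen bond was expected to be only moderately stretched. The new nitrogen-carbon bond was expected to be still long, and longer than the breaking bond.

How high should the barrier be? The forecaster thought the rearrangement easy. The forecaster reasoned that the allylic carbons would take on partial positive character as the carbon-oxygen bond loosened. The aryl ring on C7 was expected to delocalize that charge even with its trifluoromethyl group. The forecaster argued that the nitrogen lone pair would be ready to attack. The climb should therefore be an easy one.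

Now the energies, beginning with the two ends of the path. What follows is electronic energy at ωB97M-V/def2-TZVP on geometries from B3LYP-D3(BJ)/def2-SVP in the gas phase, with each barrier counted from the minimum at the reactant end of the path, wherever nothing else is named. The calculation assigns this step a -25.7 kcal/mol reaction energy between the minima at the two ends of the path, in electronic energy at ωB97M-V/def2-TZVP//B3LYP-D3(BJ)/def2-SVP in the gas phase.

The climb to the transition state comes next, and it comes out as an 18.7 kcal/mol barrier above the minimum at the reactant end of the path, in electronic energy at ωB97M-V/def2-TZVP//B3LYP-D3(BJ)/def2-SVP in the gas phase. The blind forecast of 23.0 kcal/mol for the barrier in electronic energy above the minimum at the reactant end of the path at ωB97M-V/def2-TZVP//B3LYP-D3(BJ)/def2-SVP in the gas phase proved 4.3 kcal/mol too high.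

What do the two changing bonds measure? The breaking bond comes first in this account. The path opens with O9-C1 measuring 1.47 Å at the reactant end of the path. The optimised saddle point has O9-C1 measuring 2.05 Å at the transition state. The forecast of 1.95 Å for O9-C1 proved 0.10 Å too short, which counts as a hit.

The new bond is the second question. The path closes with N4-C7 measuring 1.44 Å at the product end of the path. The computed saddle point holds N4-C7 measuring 2.53 Å at the transition state. The forecast of 2.15 Å for N4-C7 proved 0.38 Å too short.

What motion carries the molecule across the saddle point? The calculation finds a single imaginary frequency of 258i cm-1. O9-C1 makes up 66% of the stretching of the two forming and breaking bonds in the imaginary mode, and N4-C7 makes up 34% of the stretching of the two forming and breaking bonds in the imaginary mode.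

Charges are IAO charges and bond orders are Wiberg bond orders in the IAO basis, at B3LYP-D3(BJ)/def2-SVP. With that settled, how far have the bonds come? The two drawn as forming and breaking show an N4-C7 bond order of 0.14 at the transition state and an O9-C1 bond order of 0.33. The carbon chain shows a C1-C8 bond order of 1.42 and a C8-C7 bond order of 1.51. The atoms between N4 and O9 show a C3-O9 bond order of 1.51 and an N4-C3 bond order of 2.39.

Set against the two ends of the path, N4-C7 has made 15% of its change in bond order, and O9-C1 has made 61% of its change in bond order. At the transition state, N4-C7 is less advanced than O9-C1, with a synchronicity of 0.39 at the transition state for the pair. Along the path O9-C1 changes before N4-C7, and along the path the bonds change in one stage. The two forming and breaking bonds have made 38% of their change in bond order on average at the transition state. The blind forecast that the transition state would be early holds: the transition state is early.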